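`C[N-:9][N+:6]#[C:8]c1c(F)c(F)c(F)c(F)c1F.CN(C)[C:1]#[N:3]`

Two bonds have to be made in this step, C8-N3 and N9-C1, and the reaction as drawn is `C[N-:9][N+:6]#[C:8]c1c(F)c(F)c(F)c(F)c1F.CN(C)[C:1]#[N:3]>>CN(C)[c:1]1[n:9](C)[n:6][c:8](-c2c(F)c(F)c(F)c(F)c2F)[n:3]1`. In the first reactant, N9 carries the methyl group and a formal negative charge, N6 carries a formal positive charge, and C8 holds the pentafluorophenyl ring. In the second, C1 bears the dimethylamino group and is triply bonded to N3. The new bonds join C8 to N3 and N9 to C1, so a ring of five atoms closes: C1, N9, N6, C8 and N3. No drawn bond breaks outright: C8-N6 and N3-C1, triple bonds in the reactants, remain as ring bonds in the product, and N6-N9 stays in place. The step drawn here, read from left to right, is a 1,3-dipolar cycloaddition of a nitrile imine to a cyano group.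

Three things stay open. How high is the saddle point of this step? From which zero is that height to be counted, the separated molecules or the complex they form? And how far does the figure move when the same geometries are taken to other levels?

An energy is needed now, and a convention with it: here the level is ωB97M-V/def2-TZVP//B3LYP-D3(BJ)/def2-SVP in the gas phase, energies are told in electronic energy and a barrier is measured from the separated molecules, save where something else is named. For the closing of this ring the calculation finds an 8.1 kcal/mol barrier above the separated molecules, in electronic energy at ωB97M-V/def2-TZVP//B3LYP-D3(BJ)/def2-SVP in the gas phase. The two partners also form a complex, a minimum at the reactant end of the path, and that minimum is a starting point of its own. The same saddle point, taken from there, carries a 17.9 kcal/mol barrier above the complex of the two partners, in electronic energy at ωB97M-V/def2-TZVP//B3LYP-D3(BJ)/def2-SVP in the gas phase. The distance between these two zeros has its own figure at the level of the geometries. Counted from the complex of the two partners the barrier in electronic energy at B3LYP-D3(BJ)/def2-SVP in the gas phase is 12.8 kcal/mol higher than counted from the separated molecules. The depth of the complex is no sharp number here: in a double-zeta basis close partners borrow each other's basis functions, and that lowers both the complex and the transition state by a few kcal/mol against the separated molecules.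

What do other levels make of this one saddle point, with every structure left as it is? With the saddle point and the minima on both sides kept as optimised at B3LYP-D3(BJ)/def2-SVP, the barrier in electronic energy above the separated molecules in the gas phase comes to 4.2 kcal/mol at B3LYP-D3(BJ)/def2-SVP, 7.5 kcal/mol at M06-2X/6-31G(d), 10.4 kcal/mol at M06-2X/def2-TZVP, 6.8 kcal/mol at PBE0-D3(BJ)/def2-TZVP and 8.1 kcal/mol at ωB97M-V/def2-TZVP. Set against the level that produced the geometries, each of the others has its own offset. With B3LYP-D3(BJ)/def2-SVP as the reference, M06-2X/6-31G(d)//B3LYP-D3(BJ)/def2-SVP gives a barrier, counted from the separated molecules, that is 3.3 kcal/mol higher, in electronic energy in the gas phase. Likewise, with B3LYP-D3(BJ)/def2-SVP as the reference, M06-2X/def2-TZVP//B3LYP-D3(BJ)/def2-SVP gives a barrier, counted from the separated molecules, that is 6.2 kcal/mol higher, in electronic energy in the gas phase. And with B3LYP-D3(BJ)/def2-SVP as the reference, PBE0-D3(BJ)/def2-TZVP//B3LYP-D3(BJ)/def2-SVP gives a barrier, counted from the separated molecules, that is 2.6 kcal/mol higher, in electronic energy in the gas phase.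

Where does the step lead? It leads to the closed ring. The path ends with a reaction energy that comes to -80.1 kcal/mol between the minima at the two ends of the path, in electronic energy at ωB97M-V/def2-TZVP//B3LYP-D3(BJ)/def2-SVP in the gas phase. The same path shows a reaction energy that comes to -72.1 kcal/mol between the minima at the two ends of the path, in electronic energy at B3LYP-D3(BJ)/def2-SVP in the gas phase.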